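`C[C:1]#[N+:2][CH-:8][C:3](Oc1ccccc1)=[CH2:4]>>C[C:1]1=[N:2][CH:8]=[C:3](Oc2ccccc2)[CH2:4]1`

`CC(=O)N(C)[C:3](=[CH2:4])[CH-:8][N+:2]#[C:1]C>>CC(=O)N(C)[C:3]1=[CH:8][N:2]=[C:1](C)[CH2:4]1`

As drawn, from left to right, either reaction is a 1,5-electrocyclisation of a C-vinyl nitrile ylide.

The phenoxy member and the acetyl(methyl)amino member share one five-atom chain, C1, N2, C8, C3 and C4, and each starts from an open-chain molecule with two formal charges: N2 is positive, and C8, which bears one hydrogen, is negative. C1 carries a methyl group and is triply bonded to N2, N2 and C8 are singly bonded, C8 and C3 are singly bonded, and C3 is doubly bonded to the methylene end C4. In each reaction the two ends of this chain are joined: C1-C4 forms, and no bond breaks. The other bonds of the chain change as drawn: C1-N2 is triple in the reactant and double in the product, C8-C3 rises to a double bond, and C3-C4 drops to a single bond. The one group that is changed sits on C3, next to C4, an end of the new bond. In the phenoxy member it is joined to C3 through its oxygen; in the acetyl(methyl)amino member it is joined through a nitrogen that also bears a methyl and an acetyl group. Each product is an uncharged five-membered ring of four carbons and one nitrogen, with the varied group still on C3.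

Each structure is optimised at B3LYP-D3(BJ)/def2-SVP, and the harmonic frequencies are computed on it at the same level; all barriers here come from one level, B3LYP-D3(BJ)/def2-SVP, in the gas phase; two barriers that lie 1.0 kcal/mol or less apart count as too close to call; both members' barriers are counted from the reactant at its lowest located minimum; the free energies are for 298.15 K, each molecule taken as an ideal gas at 1 atm.

The phenoxy member's barrier stands at 13.6 kcal/mol and the acetyl(methyl)amino member's at 11.1 kcal/mol in electronic energy; the acetyl(methyl)amino member's is the lower by 2.5 kcal/mol.

For the phenoxy member the barrier in free energy is 15.0 kcal/mol, for the acetyl(methyl)amino member it is 12.9 kcal/mol: the two lie 2.1 kcal/mol apart, and the acetyl(methyl)amino member has the lower barrier.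

Going from electronic energy to free energy, the barrier of the phenoxy member moves by +1.4 kcal/mol, that of the acetyl(methyl)amino member by +1.8 kcal/mol; the gap between the two, counted as the acetyl(methyl)amino member's barrier less the phenoxy member's, changes from -2.5 kcal/mol to -2.1 kcal/mol, by 0.4 kcal/mol.

For the 121 pairs counted in this class, which 108 reactions make up, a single barrier moves by a median of 0.8 kcal/mol, the gap of a pair by a median of 0.4 kcal/mol, signs left aside; eight of ten gaps stay within 1.1 kcal/mol; where the gap is called in electronic energy, in 58 pairs, the order holds in free energy in 43, turns in 1 and is too close to call in 14; the class's count takes in this pair too.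

Should a further pair of this class come up, the gap in electronic energy stands for the gap in free energy, give or take 1.1 kcal/mol in eight cases of ten; a single barrier is another matter: its median move, 0.8 kcal/mol, is at least twice the gap's, 0.4 kcal/mol; none of these numbers says how accurate the harmonic treatment is.

Worked on this pair: a move of 0.4 kcal/mol, within the allowance of 1.1 kcal/mol; the acetyl(methyl)amino member has the lower barrier in electronic energy and in free energy alike: the order holds.

How often such an estimate holds was counted on some computed cases of the class; for further cases it may hold less often.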